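In `C[Si](C)(C)O[C:8]([CH2:1][SiH:6](C)C)=[O:9]>>C[Si](C)(C)O[C:8](=[CH2:1])[O:9][SiH:6](C)C`, a dimethylsilyl group sits on the methylene carbon C1: its silicon, Si6, bears one hydrogen and two methyl groups besides C1. Bonded to C1 stands the carbonyl carbon C8, which bears the doubly bonded oxygen O9 and a second, singly bonded oxygen that carries a trimethylsilyl group. As drawn, from left to right, this step is a 1,3-shift of a silyl group from carbon to oxygen. The reactant is a trimethylsilyl ester of acetic acid with the dimethylsilyl group in place of one hydrogen on C1, and C1 keeps the other two hydrogens. Neither structure holds a ring or a formal charge, and the two structures are isomers. The atoms that take part are Si6, C1, C8 and O9, linked in that order in the reactant as an open chain, with Si6 and O9 at its two ends and unbonded to each other. The Si6-C1 bond breaks, and the Si6-O9 bond forms. C1-C8 rises to a double bond, and C8-O9 drops to a single bond. The oxygen with the trimethylsilyl group stands on C8 in both structures, and its bonds are absent from the list of changes. The hydrogen and the two methyl groups on Si6 likewise stay where they are drawn, and so do the two hydrogens on C1. The product is a silyl ketene acetal: C1 is now a terminal methylene end, and C8 bears two singly bonded oxygens, each carrying a silyl group. On geometries from B3LYP-D3(BJ)/def2-SVP throughout: electronic energies in the gas phase, with barriers from the reactant at its lowest located minimum. This step's barrier is 34.9 kcal/mol at M06-2X/def2-TZVP and 34.5 kcal/mol at ωB97M-V/def2-TZVP: it moves by -0.4 kcal/mol. For that change the class's median is -0.6 kcal/mol over 118 steps computed alike; eight of ten lie between -0.9 kcal/mol and -0.4 kcal/mol; this step lies at the upper edge of that span. The barrier at M06-2X/def2-TZVP with the class's median added came within 0.3 kcal/mol of the barrier at ωB97M-V/def2-TZVP in eight of ten or more of these steps: allow for as much on a next step of the class. On this step itself 34.9 kcal/mol with the median added gives 34.3 kcal/mol, 0.2 kcal/mol from the 34.5 kcal/mol at ωB97M-V/def2-TZVP: within that allowance; taken as it is, the barrier at M06-2X/def2-TZVP misses that at ωB97M-V/def2-TZVP by 0.4 kcal/mol; this step is one of the 118 steps counted.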